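Look at this step with me: `[N:3]([C@H](c1ccccn1)C)(CCCCN)C[C@@H]1NCc2ccccc2C1.[Br:9][CH2:1]C=C>>C=C[CH2:1][N@+:3](CCCCN)(C[C@H]1Cc2ccccc2CN1)[C@@H](C)c1ccccn1.[Br-:9]`. Two bonds concern you here: N3-C1 forms and C1-Br9 breaks. The drawing shows a substitution of halide by a tertiary amine. What can you read off the drawing? In the substrate N3 carries three carbon groups and no charge; in the product it carries four and a formal positive charge, with the allyl group bound through C1, and Br9 stands alone as bromide. The drawing gives you no energy. So ask: how high is the barrier of this step? And when somebody quotes that barrier, which kind of energy do they mean, and from where do they count? Let us take these in turn.

For now, keep in mind the setting: gas-phase electronic energy, with barriers counted from the isolated molecules, unless said otherwise. The source of both geometries and energies is a neural network potential, OrbMol v2. How high is the saddle point in that setting? You get a barrier of 21.3 kcal/mol above the separated molecules, in electronic energy. One starting conformer underlies the barrier.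

Next question: what happens when you change the kind of energy? The treatment of low modes after Grimme gives each vibration an entropy between that of a harmonic oscillator and that of a free rotor, and the softer the vibration, the closer it comes to the rotor, while zero-point energy and enthalpy stay harmonic. With that treatment the same saddle point has a barrier of 37.8 kcal/mol above the isolated molecules, in free energy (1 atm, 298 K, low modes after Grimme). In free energy, the barrier from the isolated molecules stands 16.5 kcal/mol higher than in electronic energy.

Now the other question: from where do you count? Two partners offer you two zeros, and you have met only one of them. Take the other and you have a barrier of 29.3 kcal/mol above the two partners' complex, in electronic energy. The electronic barrier is 8.0 kcal/mol higher from the complex of both partners than from the separated molecules. And in the kind of energy we met second? There this step has a barrier of 32.2 kcal/mol above the partners' complex, in free energy. The potential mimics ωB97M-V/def2-TZVPD.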